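`C[NH:5][CH2:1][C:4](C)(O)[O:8]N`

Which bonds have to be made and broken among C1, C4, N5 and O8 in `C[NH:5][CH2:1][C:4](C)(O)[O:8]N>>C[NH:5][C:4](C)(O)[CH2:1][O:8]N`? This step is classed by the bonds that change in it: a carbon-nitrogen bond forms, a carbon-oxygen bond forms, a carbon-nitrogen bond breaks and a carbon-oxygen bond breaks; the other members are steps that start from one molecule, taken from two public data sets and computed anew, that share this pattern. Membership goes by the changing bonds and by which of them share an atom, not by what else the molecule bears; the largest member has 10 non-hydrogen atoms.

By label, C4-N5 and C1-O8 are the two new bonds, and C4-O8 and C1-N5 are the two that break. The step starts from one molecule and ends in an isomer of it. Neither side carries a formal charge, and neither side has a ring as drawn.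

What sits at the reacting atoms in the reactant? N5 bears a methyl group and a hydrogen, and its third bond goes to C1. C1 is a methylene carbon between N5 and C4. C4 has four partners and no hydrogen: C1, a methyl group, a hydroxyl group and O8. O8 links C4 to an amino group at the end of the chain.

What is new in the product? N5, with its methyl group and hydrogen, now stands on C4, next to the hydroxyl group and the methyl group of that carbon. O8, with its amino group, now stands on the methylene carbon C1.

Where do the four changes meet? All of them belong to the same step, and at the saddle point the reacting atoms form a ring of four atoms.

Geometries from B3LYP-D3(BJ)/def2-SVP; on them electronic energies in the gas phase, barriers from the minimum at the reactant end of the path. From B3LYP-D3(BJ)/def2-SVP to ωB97M-V/def2-TZVP this step's barrier goes from 86.1 kcal/mol to 86.7 kcal/mol: by +0.6 kcal/mol. The 107 steps of its class computed alike show +1.4 kcal/mol in the median for that change, eight of ten between -1.9 kcal/mol and +6.9 kcal/mol: this step lies inside that span. The class's median move, +1.4 kcal/mol, is smaller than the allowance, so it is the allowance that counts; take the barrier at B3LYP-D3(BJ)/def2-SVP of a next step computed alike and add the median of its class; the barrier at ωB97M-V/def2-TZVP should lie within 5.5 kcal/mol of that: in the class itself that held for eight of ten or more of the steps. This step's own barriers, 86.1 kcal/mol at B3LYP-D3(BJ)/def2-SVP and 86.7 kcal/mol at ωB97M-V/def2-TZVP, differ by 0.6 kcal/mol; adding the median gives 87.5 kcal/mol and leaves 0.8 kcal/mol: within the allowance; here the barrier at B3LYP-D3(BJ)/def2-SVP taken as it is lies nearer than the sum. This step is one of the 107 steps counted.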